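We begin at the whiteboard with the ring of five atoms in which the bonds change, and we write it out in the reaction `C=CC[N+:7](=[CH2:9])[O-:6].CN(C)C(=O)[CH:5]=[CH2:3]>>C=CC[N:7]1[CH2:9][C@@H:5](C(=O)N(C)C)[CH2:3][O:6]1`. C9, N7 and O6 come from `C=CC[N+:7](=[CH2:9])[O-:6]`; C5 and C3 come from the alkene `[CH2:3]=[CH:5]C(=O)N(C)C`. Two bonds form, C9-C5 and O6-C3. C5-C3 drops to a single bond, and C9-N7 drops to a single bond as well.

Now we make one change. The group on C5 is dimethylcarbamoyl in this drawing; in the second member it is propyl, and the alkene becomes `[CH2:3]=[CH:5]CCC`. C5 gains a bond in this step, so the change stands on a reacting atom. What do we want to know? How high is the barrier in each member? What does C9-C5, the bond at the changed atom, look like at each transition state? What does O6-C3, at the other end of the alkene, look like? Where does each reaction end?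

A word on the energies: unless something else is named, barriers are counted from the separated molecules and given in electronic energy, in the gas phase, at ωB97M-V/def2-TZVP//B3LYP-D3(BJ)/def2-SVP. In the calculation, from the dimethylcarbamoyl member to the propyl member the barrier in electronic energy above the separated molecules at ωB97M-V/def2-TZVP//B3LYP-D3(BJ)/def2-SVP in the gas phase goes up by 3.5 kcal/mol, from 10.0 kcal/mol to 13.5 kcal/mol.

Both transition states come out exo. Let us go to the changed atom. Its new bond is C9-C5. The optimised structures have C9-C5 measuring 2.19 Å at the transition state of the dimethylcarbamoyl member, beside C9-C5 measuring 2.16 Å at the transition state of the propyl member. We move along the alkene to C3, where O6-C3 forms. Here O6-C3 at the transition state of the propyl member, 2.14 Å, is longer than that bond at the transition state of the dimethylcarbamoyl member, 2.08 Å.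

How far has each bond come on its way? We read that from bond orders: the bond orders are of Wiberg's kind, in the IAO basis, at B3LYP-D3(BJ)/def2-SVP. O6-C3 and C9-C5 are about equally far along at the transition state of the dimethylcarbamoyl member. Across the pair, the two members are about the same in the share of its change in bond order that C9-C5 has made and the share of its change in bond order that O6-C3 has made, all at the transition state. And the place on the path? The transition state is early in both members.

The step closes the ring of `C=CCN1C[C@@H](C(=O)N(C)C)CO1`, and the propyl member closes its own ring in `C=CCN1C[C@H](CCC)CO1`. At that end of the path, the reaction energy in electronic energy between the separate, relaxed molecules of the two sides at ωB97M-V/def2-TZVP//B3LYP-D3(BJ)/def2-SVP in the gas phase for the dimethylcarbamoyl member, -34.8 kcal/mol, and that for the propyl member, -34.1 kcal/mol, are about the same.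

And the O6-C3 distance at the transition state, does it go along with the barrier?

In this pair the lower barrier in electronic energy above the separated molecules at ωB97M-V/def2-TZVP//B3LYP-D3(BJ)/def2-SVP in the gas phase goes with the shorter O6-C3 distance at the transition state.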